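The structures as drawn already place the groups. In the ethyl member, `CC/[CH:7]=[N+:6](\C)[CH2-:5].C/[CH:1]=[CH:9]/OC(F)(F)F>>CC[C@H:7]1[N:6](C)[CH2:5][C@@H:9](OC(F)(F)F)[C@@H:1]1C`, C7 carries the ethyl group, N6 a methyl group and C5 two hydrogens, while on the alkene C1 bears a methyl group and C9 a trifluoromethoxy group. The vinyl member, `C=C/[CH:7]=[N+:6](\C)[CH2-:5]`, has a vinyl group on C7 where the ethyl member has its ethyl group, and the alkene partner `C/[CH:1]=[CH:9]/OC(F)(F)F` serves in each reaction. Nothing else differs between the two reactions. As drawn, C7-C1 and C5-C9 form in the same step, and a ring of five atoms closes through C7, N6, C5, C9 and C1. C7-N6 and C1-C9, double as drawn, drop to single bonds in the same step. The varied group stands directly on an atom that gains a bond.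

What does the exchange do to the barrier? And what happens at the two transition states themselves? Throughout, energies are given in electronic energy at ωB97M-V/def2-TZVP//B3LYP-D3(BJ)/def2-SVP in the gas phase and a barrier is counted from the separated molecules, unless something else is named. In the calculation, going from the vinyl member to the ethyl member lowers the barrier in electronic energy above the separated molecules at ωB97M-V/def2-TZVP//B3LYP-D3(BJ)/def2-SVP in the gas phase by 3.0 kcal/mol, from -1.0 kcal/mol to -4.0 kcal/mol.

By bond order is meant the Wiberg bond order in the IAO basis, by charge the IAO charge, at B3LYP-D3(BJ)/def2-SVP. How far have C7-C1 and C5-C9 come at each transition state? The transition state is early in both members, and the mean share of their change in bond order that the two forming bonds have made at the transition state of the ethyl member, 16%, is smaller than that at the transition state of the vinyl member, 24%. At the transition state of the ethyl member, C5-C9 and C7-C1 are about equally far along. How evenly do the two new bonds change? The synchronicity at the transition state of the vinyl member, 0.85, is smaller than that at the transition state of the ethyl member, 0.97.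

What charge stands on C7, the atom that carries the changed group? In the optimised structures, the charge on C7 at the transition state of the ethyl member, -0.15 e, is more negative than that at the transition state of the vinyl member, -0.12 e. And the two alkene carbons, C1 and C9? The two members are about the same in the charge on C1 and the charge on C9, all at the transition state.

Each member ends at a saturated ring with nitrogen in it, `CC[C@@H]1[C@@H](C)[C@H](OC(F)(F)F)CN1C` for the ethyl member and `C=C[C@@H]1[C@@H](C)[C@H](OC(F)(F)F)CN1C` for the vinyl member. At the end of the step, as computed, the reaction energy in electronic energy between the separate, relaxed molecules of the two sides at ωB97M-V/def2-TZVP//B3LYP-D3(BJ)/def2-SVP in the gas phase for the vinyl member, -72.2 kcal/mol, is higher than that for the ethyl member, -78.5 kcal/mol.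

There remains C5, the methylene end, with N6 between it and C7. At the transition state, the charge on C5 at the transition state of the vinyl member, -0.25 e, is more positive than that at the transition state of the ethyl member, -0.31 e. Does the charge on C5 go along with the barrier here?

In this pair the lower barrier in electronic energy above the separated molecules at ωB97M-V/def2-TZVP//B3LYP-D3(BJ)/def2-SVP in the gas phase goes with the more negative charge on C5 at the transition state.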